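For the step `C/[C:2]([N:4]=[N+:5]=[N-:7])=[N:8]\c1ccccc1Cl>>C[c:2]1[n:4][n:5][n:7][n:8]1-c1ccccc1Cl`, how far along its path does the saddle point lie, and where does that stand among the steps of its class?

The bond to be made is N8-N7, which joins the nitrogen of the carbon-nitrogen double bond to the terminal nitrogen of the azide group. No bond is broken outright in the step as drawn. Four further bonds take part: C2-N4, N8-C2, N4-N5 and N5-N7. As drawn, from left to right, this step is an azide-tetrazole ring closure.

The reactant is an open-chain azide. C2 is its central carbon: it is bonded to a methyl group, to N4 of the azide group, and by a double bond to N8. The azide group is the chain N4, N5, N7, drawn with a positive formal charge on N5 and a negative formal charge on N7. N7 stands at the end of that chain and has no substituent. N8 is bonded to C2 and to a phenyl ring, and that ring holds a chlorine atom on the carbon next to the one bonded to N8.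

The product is a tetrazole, a five-membered ring of one carbon and four nitrogen atoms, and it is drawn with no formal charge on any atom. Going round the ring, the atoms run C2, N4, N5, N7, N8. N8-N7 is the new bond that closes it. C2-N4, drawn single in the reactant, gains double-bond character. N8-C2 and N4-N5, drawn double in the reactant, drop to single bonds when the ring is written with alternating bonds. N5-N7 is drawn double in the reactant and is a ring bond in the product.

The step takes place within one molecule: the atoms of the product are those of the reactant, and none enters or leaves. The groups stay on their atoms. The methyl group remains on C2 and the chlorophenyl group on N8, and in the product these two groups sit on neighbouring ring atoms. N4, N5 and N7 bear no substituent in either structure, and none of the reacting atoms bears a hydrogen atom.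

How far a bond has come means the share that it has made of its change in Wiberg bond order between the path's two ends; energies are electronic, at B3LYP-D3(BJ)/def2-SVP, in the gas phase, counted from the minimum at the reactant end of the path. The barrier comes to 14.5 kcal/mol, the reaction energy to -9.9 kcal/mol. At the saddle point N8-N7 measures 2.15 Å (bond order 0.33). The 382 steps of its class, computed alike, have a median of 36% for how far the forming bond has come at the saddle point, and eight of ten lie between 23% and 39%; here it is 25%: this step lies inside that span. Halved at the median of their reaction energies, +0.9 kcal/mol, these steps show a median of 25% at the saddle points of the half with the lower reaction energies and of 38% in the other half: in this class the bonds have come less far at the saddle points of the steps with the lower reaction energies; this step is of the half with the lower reaction energies. Its class beside two others computed alike, in the order of their median reaction energies; each gives that median and the median of how far the bonds have come at the saddle points: a 1,3-dipolar cycloaddition of an azide to an alkyne, 145 steps: -66.6 kcal/mol, 22%; a retro-Diels-Alder loss of an alkene from a bicyclooctadiene to an arene, 43 steps: -10.3 kcal/mol, 50%; this step's class, 382 steps: +0.9 kcal/mol, 36%. Within 13 points of the median of this step's class: there lie eight of ten or more of its steps, and so much a next step of the class has to allow for; less far the lower that next step's reaction energy. At the more reliable ωB97M-V/def2-TZVP the median reaction energy for this step's class would be about -5 kcal/mol in place of +0.9 kcal/mol, so over half of the steps counted for it are downhill, not uphill.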